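The forecaster could see the two drawn structures, `[H]/N=C\[N+](C)([O-])C(C)C` and `[H]/N=C\N(C)OC(C)C`, the bonds that change, and the kind of answer wanted. It could see no energy, no length and no bond order. The labelled reaction is `[H]/N=C\[N+:1](C)([O-:4])[CH:9](C)C>>[H]/N=C\[N:1](C)[O:4][CH:9](C)C`. In the reactant N1 bears a formal positive charge and carries a methyl group, the oxide oxygen O4, the imine carbon and the isopropyl carbon C9. In the product C9 sits on O4, and N1 and O4 are both drawn without charge. C9-N1 breaks and C9-O4 forms, while N1 and O4 stay joined.

How high should the barrier be? The forecaster reasoned that a saturated carbon sliding from one atom to its neighbour would be electronically disfavoured. It expected two features of this substrate to ease the climb. The forecaster argued that C9, being secondary, could carry cation-like character that its two methyl groups would stabilise. It reasoned further that the lone pair developing on N1 could conjugate with the adjacent carbon-nitrogen double bond.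

What should the saddle point look like? The forecaster pictured C9 bridging the nitrogen-oxygen bond, so that both partial bonds would be stretched to comparable lengths. It expected the breaking bond to be slightly the longer of the two. The forecaster thought that the carbon would simply pivot across a preserved bond, and it concluded that the transition state should be central.

Now the geometry from the calculation. The starting minimum has C9-N1 at 1.56 Å at the reactant end of the path. At the saddle point this bond appears as C9-N1 at 1.93 Å at the transition state. The forecast of 2.05 Å for C9-N1 came out 0.12 Å too long, which counts as a hit.

The other contact of C9 comes next. The optimised saddle point has C9-O4 at 2.00 Å, and the path ends with C9-O4 at 1.44 Å at the product end of the path. For this distance, the blind forecast of 1.98 Å for C9-O4 at the transition state came out 0.02 Å too short, which counts as a hit. The guess that the breaking bond would be slightly the longer of the two does not hold, however: at the saddle point C9-N1 is shorter than C9-O4.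

How far have the two bonds come? As a convention, the bond orders are of Wiberg's kind, in the IAO basis and the charges are IAO charges, at B3LYP-D3(BJ)/def2-SVP. The saddle point shows a bond order of 0.41 for C9-N1 at the transition state and a bond order of 0.29 for C9-O4. In terms of progress, C9-N1 has made 52% of its change in bond order, and C9-O4 has made 25% of its change in bond order. On average the two forming and breaking bonds stand at 39% of their change in bond order. On the place of the saddle point along the path, the blind forecast that the transition state would be central does not hold: this is an early transition state.

What remains is the energy. Throughout, the level is M06-2X/def2-TZVP//B3LYP-D3(BJ)/def2-SVP in the gas phase and the energies are given in electronic energy, unless something else is named; a barrier is counted from the minimum at the reactant end of the path. The rearrangement has a reaction energy of -23.7 kcal/mol in electronic energy between the minima at the two ends of the path at M06-2X/def2-TZVP//B3LYP-D3(BJ)/def2-SVP in the gas phase. The climb depends on the functional used: keeping the structures of the saddle point and of the minima on both sides as B3LYP-D3(BJ)/def2-SVP gave them, the barrier in electronic energy above the minimum at the reactant end of the path in the gas phase is 47.8 kcal/mol at B3LYP-D3(BJ)/def2-SVP, 51.6 kcal/mol at ωB97M-V/def2-TZVP and 54.3 kcal/mol at M06-2X/def2-TZVP. The blind forecast of 42.0 kcal/mol for the barrier in electronic energy above the minimum at the reactant end of the path at M06-2X/def2-TZVP//B3LYP-D3(BJ)/def2-SVP in the gas phase came out 12.3 kcal/mol too low.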